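I read the groups off the drawing before anything else. The reactant is `CC(=O)OCC(C)(N)O`, with labels `C[C:9](OC[C:3](N)([OH:2])[CH3:7])=[O:8]`. C3 carries four things: an amino group, the hydroxyl oxygen O2 with its hydrogen H2, the methyl carbon C7, and a methylene group. That methylene is bonded to the ester oxygen, and the ester oxygen is bonded to C9. C9 has a methyl group of its own and a double bond to O8.

Now the product, `C[C:9]([CH3:7])([OH:8])OC[C:3](N)=[O:2]`. C7 sits on C9. The former H2 sits on O8. C3 keeps its amino group and has a double bond to O2.

So I list the changes. C7-C9 forms. O8-H2 forms. C3-C7 breaks. O2-H2 breaks. C3-O2 rises to a double bond. C9-O8 drops to a single bond. I count the reacting atoms: C3, C7, C9, O8, H2, O2. They form a ring of six atoms at the transition state.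

What would one expect from the structures alone? The forecaster reasoned that a saturated methyl carbon has no lone pair and no pi system with which to bridge two carbons. It would have to sit between them with long partial bonds to both. The forecaster argued that the bond to be cleaved is strong, and that the new bond would be only weakly developed when the old one is already stretched. The forecaster thought the amino group and the arriving proton should help, but it judged that neither could bring the cost into the range of ordinary rearrangements. The forecaster assumed the carbonyl carbon would remain largely trigonal, so it expected the new carbon-carbon contact to be the longer of the two. By change in bond order, the forecaster judged the breaking carbon-carbon bond to be further along than the forming one.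

Now the geometry. The calculation puts C7-C9 at 2.19 Å and O8-H2 at 1.40 Å and C3-C7 at 2.29 Å and O2-H2 at 1.07 Å at the transition state. On the new carbon-carbon contact: the forecast of 2.25 Å for C7-C9 came out 0.06 Å too long, which counts as a hit. On the old one: the forecast of 2.15 Å for C3-C7 came out 0.14 Å too short, which counts as a hit. But the guess that the new contact would be the longer of the two did not hold: C7-C9 is the shorter.

Lengths alone do not tell me how far a bond has come. I need bond orders, and a convention: by bond order is meant the Wiberg bond order in the IAO basis, by charge the IAO charge, at B3LYP-D3(BJ)/def2-SVP on the data set's geometries. For the methyl carbon the calculation gives a bond order of 0.33 for C3-C7 at the transition state and a bond order of 0.40 for C7-C9. As shares of change: C3-C7 has made 67% of its change in bond order, and C7-C9 has made 40% of its change in bond order. On these two carbon-carbon bonds: the blind forecast that C3-C7 would be further along than C7-C9 at the transition state has the numbers leaning in its favour: they put C3-C7 ahead, though not by enough on every measure for a firm call.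

How does the proton stand? The calculation gives a bond order of 0.58 for O2-H2 at the transition state and a bond order of 0.28 for O8-H2. For its two bonds, O2-H2 and O8-H2 are about equally far along at the transition state. Against the methyl departure, C3-C7 is further along than O2-H2 at the transition state. What charge sits on the methyl carbon between its two partners? The calculation gives a charge of -0.60 e on C7 at the transition state, with a charge of 0.40 e on C3 and a charge of 0.49 e on C9.

Where does the saddle point lie between the two sides? Over the ring, the four forming and breaking bonds have made 42% of their change in bond order on average, and the saddle point is central.

Only now the energies. The convention is this: the level is B3LYP-D3/TZVP in the gas phase and the energies are given in electronic energy, unless something else is named; a barrier is counted from the reactant as the data set optimised it on its own. Bond orders and charges are ours, at B3LYP-D3(BJ)/def2-SVP on the geometries of the RGD1 data set; the energies are that set's own, at B3LYP-D3/TZVP; the set assigned the saddle point to this reaction with a trained classifier, and it reports no path followed from it at a DFT level. How high is the climb? The calculation gives a barrier in electronic energy at B3LYP-D3/TZVP in the gas phase (above the reactant as the data set optimised it on its own) that comes to 67.3 kcal/mol. On that height: the blind forecast of 65.0 kcal/mol for the barrier in electronic energy at B3LYP-D3/TZVP in the gas phase (above the reactant as the data set optimised it on its own) came out 2.3 kcal/mol too low. How do the two sides compare? The calculation gives a reaction energy of -1.4 kcal/mol in electronic energy at B3LYP-D3/TZVP in the gas phase (between the molecules of the two sides, each as the data set optimised it on its own). For the way back it gives a 68.7 kcal/mol reverse barrier in electronic energy at B3LYP-D3/TZVP in the gas phase (above the product as the data set optimised it on its own).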